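`C[C:2]1=[CH:3][CH2:6][S:1](=O)(=O)[CH2:7][CH:8]=[C:5]1c1ccoc1>>C/[C:2]([CH:3]=[CH2:6])=[C:5](\c1ccoc1)[CH:8]=[CH2:7].O=[S:1]=O`

`C[C:2]1=[CH:3][CH2:6][S:1](=O)(=O)[CH2:7][CH:8]=[C:5]1C(F)F>>C/[C:2]([CH:3]=[CH2:6])=[C:5](\C(F)F)[CH:8]=[CH2:7].O=[S:1]=O`

Each of the two reactions drawn here, read from left to right, is a cheletropic loss of sulfur dioxide from a 2,7-dihydrothiepine 1,1-dioxide to a hexa-1,3,5-triene whose middle double bond is cis along the chain.

Both reactions start from the same kind of molecule: a seven-membered ring of one sulfur atom and six carbons. Going round the ring, S1 is joined to the methylene carbon C6, then come C3 and C2, linked by a double bond, then C5 and C8, linked by a second double bond, then the methylene carbon C7, which closes the ring back to S1. In the 3-furyl member and the difluoromethyl member alike, S1 bears two oxygens and C2 bears a methyl group. In each reaction, the two carbon-sulfur bonds C6-S1 and C7-S1 break, and no bond forms between atoms that were unbonded. Along the carbon chain, C6-C3, C2-C5 and C8-C7 each rise to a double bond, while C3-C2 and C5-C8 each drop to a single bond. The one group that is changed stands on C5: the 3-furyl member carries a 3-furyl group there, the difluoromethyl member a difluoromethyl group. C5 neither gains nor loses a bond, though both of its bonds within the ring change order. It lies two bonds from C7, a carbon that loses its bond to S1. Each reaction gives sulfur dioxide and a triene, whose chain runs from C6 through C3, C2, C5 and C8 to C7, with the methyl group on C2 and the changed group on C5.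

No lower barrier is named where the two lie within 1.0 kcal/mol; the level and the medium stay the same throughout: B3LYP-D3(BJ)/def2-SVP, in the gas phase; both kinds of energy are computed on one set of geometries, optimised at B3LYP-D3(BJ)/def2-SVP, with the harmonic frequencies from there; for either member a barrier is the height above the reactant at its lowest located minimum; for the free energies every molecule counts as an ideal gas at 1 atm and 298.15 K.

In electronic energy one finds a barrier of 22.2 kcal/mol for the 3-furyl member and of 23.5 kcal/mol for the difluoromethyl member: the 3-furyl member has the lower barrier, by 1.3 kcal/mol.

The 3-furyl member's barrier stands at 18.3 kcal/mol and the difluoromethyl member's at 18.8 kcal/mol in free energy, a gap of 0.5 kcal/mol: too close to call.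

Going from electronic energy to free energy, the barrier of the 3-furyl member moves by -3.9 kcal/mol, that of the difluoromethyl member by -4.7 kcal/mol; the gap, the difluoromethyl member's barrier less the 3-furyl member's, goes from +1.3 kcal/mol to +0.5 kcal/mol: a move of 0.8 kcal/mol.

Over 128 counted pairs, made of 92 reactions of this class, a single barrier moves by a median of 4.3 kcal/mol, the gap of a pair by a median of 0.4 kcal/mol, signs left aside; eight of ten gaps stay within 0.8 kcal/mol; counted over the 67 pairs whose gap is called in electronic energy: the same order in free energy in 53, the other order in none, too close to call in 14; this pair is one of those counted.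

Turning to a further pair of the class, carry the gap over from electronic energy to free energy unchanged and allow 0.8 kcal/mol, which covers eight cases of ten; against a gap's 0.4 kcal/mol, a barrier's own median move is 4.3 kcal/mol: twice as much or more; none of these numbers says how accurate the harmonic treatment is.

This pair's own move of the gap, 0.8 kcal/mol, lies within the 0.8 kcal/mol that covers eight cases of ten; and the order that is called in electronic energy cannot be called in free energy.

How often such an estimate holds was counted on some computed cases of the class; for further cases it may hold less often.

Outside that comparison, on the same geometries, the more reliable ωB97M-V/def2-TZVP gives electronic barriers of 39.5 kcal/mol for the 3-furyl member and 40.3 kcal/mol for the difluoromethyl member.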